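Nothing here is taken on trust; the drawings come first. The first reaction is `[H]/N=[C:7](\[C:5]#N)[CH2:13][CH:4]=O>>N=[C:7]=[CH2:13].N#[C:5][CH:4]=O`; the second reaction is `C[CH:2]([CH3:12])[C@@H:8](C)[C:14]#[N:9]>>C[CH:2]=[CH2:12].C[CH:8]=[C:14]=[NH:9]`. How wide is the gap between the barrier of the fragmentation that hands a cyano group from one carbon to another and the barrier of the fragmentation that hands a hydrogen from carbon to nitrogen, counted in electronic energy and again in free energy, and how much does it move on the way?

Begin with the first reaction and check each atom against the drawing. The reactant `[H]/N=[C:7](\[C:5]#N)[CH2:13][CH:4]=O` is one open chain without a ring. At its centre stands C7, the carbon of an imine, double-bonded to a nitrogen that carries one hydrogen. C7 holds two other groups. One is a cyano group, attached through its carbon C5. The other is the methylene carbon C13, and C13 in turn carries C4, the carbon of an aldehyde group with its oxygen and its one hydrogen. C7-C5 breaks, and C13-C4 breaks. C4-C5 forms. C13-C7 rises to a double bond. The reacting atoms C4, C5, C7 and C13 close a ring of four at the saddle point, and every one of them is carbon. What comes out is `N=[C:7]=[CH2:13]`, where C7 is double-bonded to nitrogen on one side and to C13 on the other, and `N#[C:5][CH:4]=O`, where the cyano group sits on the aldehyde carbon C4. The cyano group has changed its seat from C7 to C4 with its triple bond drawn untouched. The hydrogens are worth a check too: one on nitrogen, two on C13, one on C4, and each stands on the same atom on both sides of the arrow.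

Now the second reaction. Its reactant `C[CH:2]([CH3:12])[C@@H:8](C)[C:14]#[N:9]` is a branched nitrile whose carbon skeleton is drawn with single bonds throughout. C8 carries a methyl group, one hydrogen, the cyano group made of C14 and N9, and the neighbouring carbon C2. C2 carries one hydrogen and two methyl groups; one of these is C12, and H12 is one of its three hydrogens. C12-H12 breaks, and C2-C8 breaks. N9-H12 forms. C2-C12 rises to a double bond, and C8-C14 rises to a double bond. The triple bond of the cyano group is drawn as a double bond in the product. The reacting atoms H12, C12, C2, C8, C14 and N9 close a ring of six at the saddle point. The products are propene, `C[CH:2]=[CH2:12]`, and `C[CH:8]=[C:14]=[NH:9]`, in which C14 is double-bonded to C8 and to N9, and N9 carries the former H12.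

Going by the drawings alone, the two are alike in several things. Each starts from one open-chain molecule with a cyano group and splits it into two fragments. Each delivers a fragment in which one carbon holds two double bonds, one to carbon and one to a nitrogen bearing hydrogen. In each, two bonds break and one bond forms. They also part in several things. In the first reaction the nitrogen with its hydrogen is there from the start and the cyano group travels whole; in the second reaction the cyano group itself is turned into that unit, and its nitrogen receives a hydrogen that a methyl group gives up. The first reactant has an aldehyde and an imine; the second has alkyl groups around its nitrile. The rings of reacting atoms differ in size, and one ring is all carbon while the other holds hydrogen and nitrogen besides carbon.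

Read off the lists of changing bonds, in the second reaction a hydrogen is among the atoms whose bonds form or break, in the first reaction none is; both start from one molecule and end as more than one. All barriers here stand at ωB97M-V/def2-TZVP on geometries from B3LYP-D3(BJ)/def2-SVP in the gas phase; each barrier is counted from the minimum at the reactant end of the path. A frequency calculation at B3LYP-D3(BJ)/def2-SVP gives the zero-point and thermal terms; the temperature is 298.15 K. For the first reaction, in kcal/mol: 69.5 in electronic energy, 65.7 with zero-point energy, 66.3 as an enthalpy, 65.1 as a free energy (harmonic, 1 atm), 65.3 as a free energy (low modes after Grimme, 1 M). The barrier of the second reaction, kind by kind, in kcal/mol: 72.2 (electronic energy), 67.0 (with zero-point energy), 66.9 (enthalpy), 66.9 (free energy, harmonic, 1 atm), 67.0 (free energy, low modes after Grimme, 1 M). Moving the standard state from 1 atm to 1 M leaves both free-energy barriers as they are: in each reaction one species goes in and one saddle point comes out. The low modes' treatment after Grimme moves the first reaction's barrier by about +0.2 and the second's by about 0.0 kcal/mol in the last step, apart from the standard state.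

Set the cyano hand-over beside its own kin: among the 2,894 reactions from one molecule with no hydrogen among the atoms whose bonds form or break, whose changing bonds close a ring of four, the zero-point step has a median of -1.9 and its first and last tenth at -3.3 and -0.8 kcal/mol: the first reaction's, -3.8 kcal/mol, lies below the first. For the hydrogen hand-over from C12 to N9 the company is another one: among the 624 reactions from one molecule, where a hydrogen goes from carbon to nitrogen, the zero-point step has a median of -3.9 and its first and last tenth at -4.9 and -3.1 kcal/mol: the second reaction's, -5.2 kcal/mol, lies below the first. Put the two fragmentations side by side, and adding zero-point energy moves the second reaction's barrier by -5.2 and the first reaction's by -3.8 kcal/mol: the second reaction's step is the lower by 1.4 kcal/mol. Count the bonds to hydrogen off the drawings, four in the cyano imine aldehyde and eleven in the branched nitrile, and hold the count against the calculation: the first reaction has four modes above 2,500 cm-1 in the reactant and four at the saddle point; the second has eleven and ten; in both the first count equals the number of bonds to hydrogen atoms. The bond C12-H12 breaks in the second reaction, and in the computed split of the two zero-point steps the modes above 2,500 cm-1 give +0.5 in the first reaction and -4.1 kcal/mol in the second, 4.6 kcal/mol apart, the lower in the second reaction; all other modes together give -4.3 in the first and -1.1 kcal/mol in the second. Over pairs built like the cyano hand-over and the hydrogen hand-over, the zero-point step is the lower where a hydrogen is among the atoms whose bonds form or break, as in 78 of 100 pairs of this kind. The modes above 2,500 cm-1 are the stretches of the bonds to hydrogen; in the second reaction the hydrogen whose bond breaks has no such stretch at the saddle point, and that stretch's zero-point energy comes off the barrier. Now the cyano hand-over set against the hydrogen hand-over: counted as the first reaction's barrier less the second's, the gap is -2.7 kcal/mol in electronic energy and -1.7 kcal/mol in free energy (low modes after Grimme, 1 M): it has moved by no more than 1.0 kcal/mol.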